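In `CC(=O)/[CH:9]=[N+:1](/C)[O-:3]`, C9 carries an acetyl group and is doubly bonded to N1, which bears a methyl group and O3; the formal positive charge sits on N1 and the formal negative charge on O3. In `CN(C)[CH:5]=[CH2:7]`, C5 carries a dimethylamino group and is doubly bonded to C7, a methylene end with no substituent. The step as drawn is `CC(=O)/[CH:9]=[N+:1](/C)[O-:3].CN(C)[CH:5]=[CH2:7]>>CC(=O)[C@@H:9]1[N:1](C)[O:3][C@@H:5](N(C)C)[CH2:7]1`. The step drawn here, read from left to right, is a 1,3-dipolar cycloaddition of a nitrone to an alkene.

Two bonds form: C9-C7 joins the carbon next to the carbonyl group to the methylene end, and O3-C5 joins the oxygen to the carbon that bears the dimethylamino group. C9-N1 drops to a single bond, and C7-C5 drops to a single bond. The product, `CC(=O)[C@H:9]1[CH2:7][C@H:5](N(C)C)[O:3][N:1]1C`, has a five-membered ring. In that ring N1 is bonded to O3, the acetyl group stands on C9, the dimethylamino group stands on C5, and C7 is the methylene between C9 and C5. The transition state treated here is endo and s-trans: its reacting atoms form a ring of five atoms, the dimethylamino group, as the reference group on the alkene, points to the side of N1, the dipole's middle atom, and the oxygen of the carbonyl group on C9 lies on the side of its bond to C9 away from the double bond C9-N1. The atoms to watch along the path are C9, C7, O3 and C5.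

What follows is electronic energy at B3LYP-D3(BJ)/def2-SVP in the gas phase, with each barrier counted from the complex of the two partners, wherever nothing else is named. Charges are IAO charges and bond orders are Wiberg bond orders in the IAO basis. The path runs in one stage.

For the distances C9-C7 and O3-C5, the point at 2% of the stretch of the path in which the bonds change has an electronic energy at B3LYP-D3(BJ)/def2-SVP in the gas phase of 4.8 kcal/mol above the complex of the two partners, with 2.66 Å for C9-C7 (bond order 0.07), 2.71 Å for O3-C5 (0.05). Where does the transition state lie? The transition state lies at 44% of the stretch of the path in which the bonds change. How high is it? The computed climb to it is a 14.6 kcal/mol barrier at B3LYP-D3(BJ)/def2-SVP in the gas phase, in electronic energy, above the complex of the two partners. Beside it stands a 17.2 kcal/mol barrier at ωB97M-V/def2-TZVP//B3LYP-D3(BJ)/def2-SVP in the gas phase, in electronic energy, above the complex of the two partners. How far have the two forming bonds come at that place? At the transition state the two forming bonds stand, on average, at 39% of their change in bond order; under 40% counts as early and over 60% as late, so it is early; the per cent of the stretch measures something else, the place on the way.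

Past the transition state, the atoms to watch are again C9, C7, O3 and C5. The point at 75% of the stretch of the path in which the bonds change has an electronic energy at B3LYP-D3(BJ)/def2-SVP in the gas phase of 2.1 kcal/mol above the complex of the two partners, with 1.61 Å for C9-C7 (bond order 0.89), 1.97 Å for O3-C5 (0.53). The point at 75% of that stretch is not the path's end: its energy stands 19.4 kcal/mol above the minimum at the product end of the path. The calculation gives a reaction energy of -17.3 kcal/mol at B3LYP-D3(BJ)/def2-SVP in the gas phase, in electronic energy, between the minima at the two ends of the path. B3LYP-D3(BJ)/def2-SVP puts this step's reaction energy too high: on the same geometries ωB97M-V/def2-TZVP gives -27.0 kcal/mol.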